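Two bonds have to be made in `C[CH:5]=[N+:3]=[N-:9].CO[C:8]#[CH:4]>>CO[C:8]1=[CH:4][N:9]=[N:3][C@@H:5]1C`: C5-C8 and N9-C4 are both new, and nothing has to be broken outright. What else must change? C5-N3 drops to a single bond, and C8-C4, drawn triple on the left, stands double on the right. The methoxy group stays on C8, the methyl group stays on C5, and the drawn product `CO[C:8]1=[CH:4][N:9]=[N:3][C@@H:5]1C` holds a ring of five atoms: C5, C8, C4, N9 and N3. As drawn, from left to right, this step is a 1,3-dipolar cycloaddition of a diazo compound to an alkyne.

Before any energy, one has to ask where the structures come from. The saddle point, at which the reacting atoms form a ring of five atoms, and the minima on both sides were optimised at B3LYP-D3(BJ)/def2-SVP. Every other level named below is a single point on those geometries. Four questions stay open. How high is the barrier at the geometry's own level? What does each single point give for that same saddle point? What energy does each level assign to the whole step? And how far does each barrier stand from the first one?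

Unless something else is named, barriers are counted from the separated molecules and given in electronic energy, in the gas phase, at B3LYP-D3(BJ)/def2-SVP. The optimised structures yield a barrier that comes to 9.3 kcal/mol above the separated molecules, in electronic energy at B3LYP-D3(BJ)/def2-SVP in the gas phase. What do the single points report for the levels that keep the functional of the optimisation and change the basis set? One of them has a barrier that comes to 8.0 kcal/mol above the separated molecules, in electronic energy at B3LYP-D3(BJ)/6-31G(d)//B3LYP-D3(BJ)/def2-SVP in the gas phase. The second has a barrier that comes to 11.5 kcal/mol above the separated molecules, in electronic energy at B3LYP-D3(BJ)/def2-TZVP//B3LYP-D3(BJ)/def2-SVP in the gas phase. And what of the two levels built on other functionals? One of them carries a barrier that comes to 10.4 kcal/mol above the separated molecules, in electronic energy at PBE0-D3(BJ)/def2-TZVP//B3LYP-D3(BJ)/def2-SVP in the gas phase. The remaining one carries a barrier that comes to 11.4 kcal/mol above the separated molecules, in electronic energy at M06-2X/6-311+G(d,p)//B3LYP-D3(BJ)/def2-SVP in the gas phase.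

Now the whole step, from the separated reactants to the relaxed product: what is its energy? The optimised minima give a -65.8 kcal/mol reaction energy between the separate, relaxed molecules of the two sides, in electronic energy at B3LYP-D3(BJ)/def2-SVP in the gas phase. Next comes a -70.3 kcal/mol reaction energy between the separate, relaxed molecules of the two sides, in electronic energy at B3LYP-D3(BJ)/6-31G(d)//B3LYP-D3(BJ)/def2-SVP in the gas phase. Then stands a -61.0 kcal/mol reaction energy between the separate, relaxed molecules of the two sides, in electronic energy at B3LYP-D3(BJ)/def2-TZVP//B3LYP-D3(BJ)/def2-SVP in the gas phase. The fourth entry is a -71.2 kcal/mol reaction energy between the separate, relaxed molecules of the two sides, in electronic energy at PBE0-D3(BJ)/def2-TZVP//B3LYP-D3(BJ)/def2-SVP in the gas phase. The series closes with a -65.8 kcal/mol reaction energy between the separate, relaxed molecules of the two sides, in electronic energy at M06-2X/6-311+G(d,p)//B3LYP-D3(BJ)/def2-SVP in the gas phase.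

How far, then, does each barrier stand from the one at the geometry's own level? Taking the levels in the same order, begin with the basis sets: going from B3LYP-D3(BJ)/def2-SVP to B3LYP-D3(BJ)/6-31G(d)//B3LYP-D3(BJ)/def2-SVP, in electronic energy in the gas phase, lowers the barrier, counted from the separated molecules, by 1.3 kcal/mol. Next, going from B3LYP-D3(BJ)/def2-SVP to B3LYP-D3(BJ)/def2-TZVP//B3LYP-D3(BJ)/def2-SVP, in electronic energy in the gas phase, raises the barrier, counted from the separated molecules, by 2.2 kcal/mol. Among the other functionals, going from B3LYP-D3(BJ)/def2-SVP to PBE0-D3(BJ)/def2-TZVP//B3LYP-D3(BJ)/def2-SVP, in electronic energy in the gas phase, raises the barrier, counted from the separated molecules, by 1.1 kcal/mol. Finally, going from B3LYP-D3(BJ)/def2-SVP to M06-2X/6-311+G(d,p)//B3LYP-D3(BJ)/def2-SVP, in electronic energy in the gas phase, raises the barrier, counted from the separated molecules, by 2.1 kcal/mol.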